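Notes to self on `C[C:4](=[CH2:1])[CH:6]1N[CH:7]1N.[H][H]>>C[C:4]([CH3:1])=[CH:6]N[CH2:7]N`. Read the drawing before anything else. The reactant `[CH2:1]=[C:4](C)[CH:6]1N[CH:7]1N` holds a three-membered ring made of C6, C7 and a nitrogen. C7 also bears an amino group. C6 is joined to C4, and C4 carries a methyl group and the terminal methylene C1. The partner is dihydrogen, Ha joined to Hb. The product is `CC(C)=CNCN`, an open chain.

The bonds, as drawn. C7-Ha forms and C1-Hb forms. Ha-Hb breaks and C7-C6 breaks, so the small ring is gone in the product. C1-C4 drops to a single bond, and C4-C6 rises to a double bond. At the transition state the reacting atoms form a ring of six atoms, both hydrogens included.

What would one say from the structures alone? The forecaster reasoned that opening the small ring should help the step along. It thought the lone pairs on the two nitrogens would support C7 as the ring opens. Against that, the forecaster argued that cleaving dihydrogen with no metal and no polar partner should cost a lot, so the barrier was expected to stay high. For the sequence, the forecaster pictured C1 pulling on Hb at the start, which would stretch Ha-Hb before Ha finishes its bond to C7. The forecaster judged that driving force and bond cleavage would balance, so the transition state was expected to be central. It reasoned that the path would run in two stages through one transition state, with hydrogen transfer to C1 expected to open and ring opening with delivery of Ha to C7 expected to close.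

Now the calculation. Conventions, said once: what follows is electronic energy at B3LYP-D3(BJ)/def2-SVP in the gas phase wherever nothing else is named, with each barrier counted from the complex of the two partners; and the bond orders are of Wiberg's kind, in the IAO basis.

I walk the path from the reactant end and stop where the ring bond and the dihydrogen bond can be set side by side. 50% into the stretch of the path in which the bonds change, the electronic energy at B3LYP-D3(BJ)/def2-SVP in the gas phase stands at 43.1 kcal/mol above the complex of the two partners; C7-Ha is 1.98 Å long (bond order 0.10), C1-Hb is 1.88 Å long (0.11), Ha-Hb is 0.79 Å long (0.85), C7-C6 is 1.99 Å long (0.52). Worth copying the four bond orders into the margin here.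

Where is the top? The transition state comes at 72% of the stretch of the path in which the bonds change. The climb itself comes out as a barrier in electronic energy above the complex of the two partners at B3LYP-D3(BJ)/def2-SVP in the gas phase that comes to 51.3 kcal/mol. A single-point energy on the same geometry gives a barrier in electronic energy above the complex of the two partners at ωB97M-V/def2-TZVP//B3LYP-D3(BJ)/def2-SVP in the gas phase that comes to 62.7 kcal/mol. On the height, the blind forecast of 44.0 kcal/mol for the barrier in electronic energy above the complex of the two partners at B3LYP-D3(BJ)/def2-SVP in the gas phase lies 7.3 kcal/mol under the calculated value.

Next question: which bond goes when? For the ring bond against dihydrogen, along the path C7-C6 changes before Ha-Hb. For the two bonds that share Ha: the blind forecast that Ha-Hb would change before C7-Ha along the path does not hold: along the path Ha-Hb and C7-Ha change together. The other end of dihydrogen is covered too, as along the path Ha-Hb and C1-Hb change together. The forecast that hydrogen transfer to C1 would come before ring opening does not hold: the ring bond C7-C6 changes first.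

Position of the saddle point, judged by the bonds. The blind forecast that the transition state would be central holds: judged by how far the bond changes have come, the transition state is central.

As to how many stages there are, the forecast that the path would run in two stages does not hold: the path has a single stage.

Last stop, close to the product end, where the thing to look at is the two new bonds to hydrogen and what remains between C7 and C6. 99% into the stretch of the path in which the bonds change, the electronic energy at B3LYP-D3(BJ)/def2-SVP in the gas phase stands at 13.8 kcal/mol above the complex of the two partners; C7-Ha is 1.26 Å long (bond order 0.87), C1-Hb is 1.18 Å long (0.89), Ha-Hb is 1.63 Å long (0.04), C7-C6 is 2.09 Å long (0.05).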